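`N#Cc1ccc(-c2ccc(-[c:7]3[n:1][s:9][c:3](=O)[o:8]3)cc2)cc1`

Which bonds among the labelled atoms C7, N1, S9, C3 and O8 have to be made and broken in `N#Cc1ccc(-c2ccc(-[c:7]3[n:1][s:9][c:3](=O)[o:8]3)cc2)cc1>>N#Cc1ccc(-c2ccc([C:7]#[N+:1][S-:9])cc2)cc1.O=[C:3]=[O:8]`? As drawn, from left to right, this step is a loss of carbon dioxide from a 1,3,4-oxathiazol-2-one to a nitrile sulfide.

Start with the reactant, `N#Cc1ccc(-c2ccc(-[c:7]3[n:1][s:9][c:3](=O)[o:8]3)cc2)cc1`. You have a five-membered ring, and you walk it as C7, N1, S9, C3, O8 and back to C7. What does each ring atom carry? C3 bears an exocyclic carbonyl oxygen, the one oxygen in the molecule that has no label. C7 bears the aryl substituent: a benzene ring, linked at its para position to a second benzene ring, and that second ring has a cyano group para to the link. N1, S9 and O8 bear nothing beyond their two ring neighbours.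

Now, what has to change? Two bonds break, C7-O8 and S9-C3. No bond forms between atoms that were apart, and you can read that straight off the labels. The ring opens at those two places, and the five ring atoms end up in two separate molecules. C3-O8 rises to a double bond. C7-N1 rises to a triple bond. The cyano group and both benzene rings stand on the right as they stood on the left.

And what do you have on the right? You have carbon dioxide, with C3 between O8 and the carbonyl oxygen, and you have `N#Cc1ccc(-c2ccc([C:7]#[N+:1][S-:9])cc2)cc1`, where C7 carries the aryl substituent and a triple bond to N1, N1 bears a formal positive charge, and S9, now terminal, bears a formal negative charge.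

Geometries from B3LYP-D3(BJ)/def2-SVP; on them electronic energies in the gas phase, barriers from the reactant at its lowest located minimum. This step's barrier is 34.3 kcal/mol at B3LYP/def2-SVP and 34.2 kcal/mol at B3LYP-D3(BJ)/def2-SVP: it moves by -0.1 kcal/mol. The 97 steps of its class computed alike show -0.2 kcal/mol in the median for that change, eight of ten between -0.4 kcal/mol and -0.1 kcal/mol: this step lies at the upper edge of that span. A small median move, -0.2 kcal/mol: on a next step of this class computed alike allow for 0.2 kcal/mol around the barrier at B3LYP/def2-SVP with the median added: so near the sum came to the barrier at B3LYP-D3(BJ)/def2-SVP in eight of ten or more of these steps. This step's own sum, 34.1 kcal/mol, misses its barrier at B3LYP-D3(BJ)/def2-SVP by 0.1 kcal/mol: within the allowance. B3LYP-D3(BJ)/def2-SVP puts this step's barrier too low: on the same geometries ωB97M-V/def2-TZVP gives 42.1 kcal/mol.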